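The bonds to make in `C=C[C:3]#[N+:4][O-:9].c1coc([CH:8]=[O:5])n1>>C=C[C:3]1=[N:4][O:9][C@@H:8](c2ncco2)[O:5]1` are C3-O5 and O9-C8. On the same drawing, C3-N4 drops from a triple to a double bond, and O5-C8 drops to a single bond. As drawn, N4 carries a formal positive charge and O9 a formal negative one, and in the product both are neutral. C3, N4, O9, C8 and O5 end up as a ring of five atoms. C8 then bears both oxygens, and the oxazole ring stays attached to it.

What is varied in this pair? One group, the one on C3. The nitrile oxide of the vinyl member is `C=C[C:3]#[N+:4][O-:9]`, that of the hydrogen member is `[CH:3]#[N+:4][O-:9]`, and the aldehyde `O=Cc1ncco1` is the same in both. C3 gains a bond in this step, and the varied group sits directly on that reacting atom. What does this one change do to the barrier, what does it do at the transition state, and what does it do at the end of the step?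

The barrier comes up for answer now. The level is ωB97M-V/def2-TZVP//B3LYP-D3(BJ)/def2-SVP in the gas phase and the energies are given in electronic energy, unless something else is named; a barrier is counted from the separated molecules. In the calculation, going from the hydrogen member to the vinyl member lowers the barrier in electronic energy above the separated molecules at ωB97M-V/def2-TZVP//B3LYP-D3(BJ)/def2-SVP in the gas phase by 4.8 kcal/mol, from 15.2 kcal/mol to 10.4 kcal/mol.

Now to the two transition states. The bond orders are of Wiberg's kind, in the IAO basis, at B3LYP-D3(BJ)/def2-SVP. Where on the path does each member stand? The transition state is early in both members.

The group stands on C3. The new bond at that atom is C3-O5. Its partner in closing the ring is O9-C8, at the oxygen end of the nitrile oxide. How do these two bonds compare across the pair? The two members are about the same in the mean share of their change in bond order that the two forming bonds have made, the share of its change in bond order that C3-O5 has made and the share of its change in bond order that O9-C8 has made, all at the transition state.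

Within the vinyl member, how do the two new bonds stand against each other? At the transition state of the vinyl member, C3-O5 and O9-C8 are about equally far along.

How evenly does the change run across the reacting bonds in each member? The synchronicity at the transition state of the vinyl member, 0.95, is larger than that at the transition state of the hydrogen member, 0.88.

Where does the step end? The vinyl member arrives at `C=C[C:3]1=[N:4][O:9][C@@H:8](c2ncco2)[O:5]1` and the hydrogen member at `[CH:3]1=[N:4][O:9][C@H:8](c2ncco2)[O:5]1`, each with the ring of five atoms and with its own group still on C3. On the computed energy surface, the reaction energy in electronic energy between the separate, relaxed molecules of the two sides at ωB97M-V/def2-TZVP//B3LYP-D3(BJ)/def2-SVP in the gas phase for the vinyl member, -39.7 kcal/mol, is lower than that for the hydrogen member, -37.1 kcal/mol.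

What do the two barriers come to at the level used for the geometries themselves? As computed, the barrier in electronic energy above the separated molecules at B3LYP-D3(BJ)/def2-SVP in the gas phase for the hydrogen member, 12.4 kcal/mol, is higher than that for the vinyl member, 7.8 kcal/mol.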